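In `C=C/[CH:7]=[N+:8](/C)[O-:2].N#C[C:1]#[C:5]C#N>>C=C[C@@H:7]1[N:8](C)[O:2][C:5](C#N)=[C:1]1C#N`, the bonds to be made are C7-C1 and O2-C5, and none is broken outright. The step drawn here, read from left to right, is a 1,3-dipolar cycloaddition of a nitrone to an alkyne. The nitrone on the left has a double bond between C7 and N8. C7 carries a hydrogen and a vinyl group, while N8 carries a methyl group and O2, with a formal positive charge on N8 and a formal negative charge on O2. Its partner is an alkyne whose triple bond joins C1 and C5, and each of these two carbons bears one cyano group. In the new bonds, C7 is joined to C1 and O2 to C5. In the same step C7-N8 drops to a single bond and C1-C5 drops to a double bond. The molecule on the right is a single product, a five-membered ring of O2, N8, C7, C1 and C5 that carries no formal charges. Its nitrogen N8 is neutral and bonded to three atoms. C7 is a stereocentre, drawn in one configuration, with four different neighbours: hydrogen, the vinyl group, N8 and C1. C5 has O2 and a cyano group as its substituents on the ring double bond. Both levels are run on one set of geometries, from B3LYP-D3(BJ)/def2-SVP; all energies are electronic energies in the gas phase; a reaction energy is the difference between the separate, relaxed molecules of the two sides. This step's reaction energy is -44.0 kcal/mol at M06-2X/def2-TZVP and -48.7 kcal/mol at ωB97M-V/def2-TZVP; the shift is -4.7 kcal/mol. Among the 416 steps counted for this class, the shift has a median of -2.8 kcal/mol, eight of ten from -3.7 kcal/mol to -1.9 kcal/mol; this step, one of those counted, lies under that span. On a further step of the class, the class's rule gives that step's reaction energy at ωB97M-V/def2-TZVP as the one at M06-2X/def2-TZVP less 2.8 kcal/mol, usually to within 0.9 kcal/mol, that span's farthest reach from its median; the margin tells how well the one level can stand in for the other in this class, not how accurate either is. On this step: -44.0 kcal/mol less 2.8 kcal/mol gives -46.8 kcal/mol; at ωB97M-V/def2-TZVP the calculation gives -48.7 kcal/mol; the two values lie 1.9 kcal/mol apart, outside the margin.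

How often such an estimate holds was counted on some computed cases of the class; for further cases it may hold less often.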